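The groups at the reacting atoms can be read straight off the drawing `CCOC(=O)[CH2:4][C:6](C)(C)[S@:5](C)=[O:8]>>CCOC(=O)[CH:4]=[C:6](C)C.C[S:5][OH:8]`: C4 is a methylene carbon carrying an ethyl ester group, and its neighbour C6 carries two methyl groups and the sulfur S5. The step drawn here, read from left to right, is a sulfoxide syn elimination. The starting molecule `CCOC(=O)[CH2:4][C:6](C)(C)[S@:5](C)=[O:8]` is an ethyl ester with its sulfoxide on the second carbon along from the ester carbonyl carbon. S5 carries a methyl group and the oxygen O8, and its configuration is drawn as a defined one. The right side holds two separate molecules. One is `CCOC(=O)[CH:4]=[C:6](C)C`, an unsaturated ethyl ester with the ester group on one alkene carbon and two methyl groups on the other. The second is `C[S:5][OH:8]`, methanesulfenic acid, whose sulfur carries a methyl group and a hydroxyl group. The new bond is H4-O8: H4 passes from C4 to O8. H4-C4 breaks. C6-S5 breaks as well, and that parts the sulfur, with its methyl group and its oxygen, from the carbon chain. C4-C6 rises to a double bond. The sulfur-oxygen bond is drawn double on the left and single on the right.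

Each reaction energy is taken between the separate, relaxed molecules of the two sides; the energies are electronic, in the gas phase; the geometries come from B3LYP-D3(BJ)/def2-SVP and stay the same at both levels. This step's reaction energy is -1.6 kcal/mol at B3LYP/def2-SVP and 9.7 kcal/mol at B3LYP-D3(BJ)/def2-SVP: a shift of +11.3 kcal/mol; the two levels give the reaction energy opposite signs. For this class (121 counted steps), the median shift is +8.4 kcal/mol, with eight of ten between +6.2 kcal/mol and +11.4 kcal/mol; this step is not among those counted; it lies inside that span. For a further step of this class, the estimate of the reaction energy at B3LYP-D3(BJ)/def2-SVP is the value at B3LYP/def2-SVP plus 8.4 kcal/mol, with a margin of 3.0 kcal/mol, as far as that span reaches from the median; the margin tells how well the one level can stand in for the other in this class, not how accurate either is. Worked on this step, -1.6 kcal/mol plus 8.4 kcal/mol makes 6.8 kcal/mol; the calculation at B3LYP-D3(BJ)/def2-SVP has 9.7 kcal/mol; the two values lie 2.9 kcal/mol apart, inside the margin; taken over unchanged, the value at B3LYP/def2-SVP would lie 11.3 kcal/mol from the one at B3LYP-D3(BJ)/def2-SVP.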